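Start with what the drawings show. In `CC(C)(C)[N+:5](=[CH2:8])[O-:6]` the nitrogen N5 carries a tert-butyl group, a formal positive charge and a double bond to the unsubstituted methylene carbon C8; its other neighbour, O6, holds the formal negative charge. In `CO[C:1]#[CH:4]` the triple bond runs between C1, which bears a methoxy group, and C4, which bears only a hydrogen. The product `CO[C:1]1=[CH:4][CH2:8][N:5](C(C)(C)C)[O:6]1` is a five-membered ring as drawn.

To get there, the methylene carbon has to join the hydrogen-bearing end of the alkyne, and the oxygen has to join the methoxy-bearing end. C8-C4 forms and O6-C1 forms. Within the old frameworks, C8-N5 drops to a single bond, and the triple bond C4-C1 is drawn as a double bond in the product. The formal charges on N5 and O6 are gone in the product. At the saddle point the reacting atoms form a ring of five atoms.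

The saddle point and the minima on both sides were optimised at B3LYP-D3(BJ)/def2-SVP; every other level named below is a single point on those structures. For somebody who only wants to read a barrier out of a paper, the open questions are plain ones. How high is the climb at the level that gave the structures? What does each of the other levels make of it, and what of the energy set free on closing the ring?

A word on bookkeeping comes before the energies: energies are given in electronic energy at B3LYP-D3(BJ)/def2-SVP in the gas phase, unless something else is named, and a barrier is counted from the separated molecules. For the approach of the two molecules the calculation finds a barrier of 5.7 kcal/mol in electronic energy above the separated molecules at B3LYP-D3(BJ)/def2-SVP in the gas phase. The ring closure itself comes with a -57.7 kcal/mol reaction energy in electronic energy between the separate, relaxed molecules of the two sides at B3LYP-D3(BJ)/def2-SVP in the gas phase.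

Now the other levels, one name at a time. With the same basis set as the optimisation, the next single point has a barrier of 8.6 kcal/mol in electronic energy above the separated molecules at ωB97X-D/def2-SVP//B3LYP-D3(BJ)/def2-SVP in the gas phase, and going from B3LYP-D3(BJ)/def2-SVP to ωB97X-D/def2-SVP//B3LYP-D3(BJ)/def2-SVP, in electronic energy in the gas phase, raises the barrier, counted from the separated molecules, by 2.9 kcal/mol. Its value for the whole step is a -63.3 kcal/mol reaction energy in electronic energy between the separate, relaxed molecules of the two sides at ωB97X-D/def2-SVP//B3LYP-D3(BJ)/def2-SVP in the gas phase.

Next in the series stands a barrier of 8.8 kcal/mol in electronic energy above the separated molecules at PBE0-D3(BJ)/def2-TZVP//B3LYP-D3(BJ)/def2-SVP in the gas phase. Against the level of the structures, going from B3LYP-D3(BJ)/def2-SVP to PBE0-D3(BJ)/def2-TZVP//B3LYP-D3(BJ)/def2-SVP, in electronic energy in the gas phase, raises the barrier, counted from the separated molecules, by 3.1 kcal/mol. The step as a whole is computed with a -59.9 kcal/mol reaction energy in electronic energy between the separate, relaxed molecules of the two sides at PBE0-D3(BJ)/def2-TZVP//B3LYP-D3(BJ)/def2-SVP in the gas phase.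

The two remaining levels share a name and differ in basis set. One of them yields a barrier of 7.5 kcal/mol in electronic energy above the separated molecules at M06-2X/6-31G(d)//B3LYP-D3(BJ)/def2-SVP in the gas phase, and going from B3LYP-D3(BJ)/def2-SVP to M06-2X/6-31G(d)//B3LYP-D3(BJ)/def2-SVP, in electronic energy in the gas phase, raises the barrier, counted from the separated molecules, by 1.8 kcal/mol. For the ring closure it has a -64.4 kcal/mol reaction energy in electronic energy between the separate, relaxed molecules of the two sides at M06-2X/6-31G(d)//B3LYP-D3(BJ)/def2-SVP in the gas phase. Its partner assigns the step a -57.1 kcal/mol reaction energy in electronic energy between the separate, relaxed molecules of the two sides at M06-2X/6-311+G(d,p)//B3LYP-D3(BJ)/def2-SVP in the gas phase. For the climb it has a barrier of 10.5 kcal/mol in electronic energy above the separated molecules at M06-2X/6-311+G(d,p)//B3LYP-D3(BJ)/def2-SVP in the gas phase. Set beside the starting value, going from B3LYP-D3(BJ)/def2-SVP to M06-2X/6-311+G(d,p)//B3LYP-D3(BJ)/def2-SVP, in electronic energy in the gas phase, raises the barrier, counted from the separated molecules, by 4.7 kcal/mol.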